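Look at the ring in `O=[S:7]1(=O)[CH2:3][CH:2]=[CH:8][C@H:6]1OC(F)(F)F`, and start with what sits on each atom that will react. S7 carries two oxygens and is bound to two ring carbons. On one side of it stands C3, a plain methylene end. On the other side stands C6, which bears the trifluoromethoxy group and one hydrogen. Between these two carbons, C2 and C8 share the double bond. The ring has five members.

What has to change? The whole reaction is `O=[S:7]1(=O)[CH2:3][CH:2]=[CH:8][C@H:6]1OC(F)(F)F>>O=[S:7]=O.FC(F)(F)O/[CH:6]=[CH:8]/[CH:2]=[CH2:3]`. You can read the changes straight off the drawing. C3-S7 and C6-S7 break, and sulfur dioxide leaves. C3-C2 rises to a double bond, C8-C6 rises to a double bond, and C2-C8 drops to a single bond. What remains is an open chain of four carbons, with the trifluoromethoxy group on C6.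

So what would you predict from the drawing alone? One would expect a single transition state, with both carbon-sulfur bonds stretching as the double bond shifts toward the diene pattern. The forecaster reasoned that breaking one carbon-sulfur bond alone would leave a species much higher in energy than that saddle point. The forecaster argued that the oxygen lone pair could help C6 as its bond to sulfur stretches. C3 should have no such help, and C6-S7 was expected to stretch further at the transition state, with C3-S7 lagging behind. The step should still run in one stage, with the stretching of C6-S7 pulling the second bond along. The forecaster pictured the carbon-sulfur bonds partly retained and the diene partly formed at the saddle point, and it judged the position central. The forecaster reasoned from the unsubstituted parent ring, and it expected the oxygen at C6 to trim that barrier.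

Now to the calculation. Fix the terms first: barriers are counted from the minimum at the reactant end of the path; unless something else is named they are given in electronic energy, in the gas phase, at B3LYP-D3(BJ)/def2-SVP. The bond orders are of Wiberg's kind, in the IAO basis.

Where does the transition state lie? The transition state lies at 54% of the stretch of the path in which the bonds change. What is there to see in the molecule at that point? Look at the two bonds to sulfur: in the calculation, at 54% of the stretch of the path in which the bonds change the electronic energy at B3LYP-D3(BJ)/def2-SVP in the gas phase is 15.9 kcal/mol above the minimum at the reactant end of the path, with C3-S7 at 2.15 Å (bond order 0.44), C6-S7 at 2.44 Å (0.28).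

How high is the climb? It comes out as a barrier in electronic energy above the minimum at the reactant end of the path at B3LYP-D3(BJ)/def2-SVP in the gas phase that comes to 15.9 kcal/mol. Right beside it stands a barrier in electronic energy above the minimum at the reactant end of the path at ωB97M-V/def2-TZVP//B3LYP-D3(BJ)/def2-SVP in the gas phase that comes to 29.3 kcal/mol. Now to the height of that saddle point: the blind forecast of 29.0 kcal/mol for the barrier in electronic energy above the minimum at the reactant end of the path at B3LYP-D3(BJ)/def2-SVP in the gas phase was 13.1 kcal/mol too high. The blind forecast that the transition state would be central holds: judged by how far the bond changes have come, the transition state is central.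

And do the two carbon-sulfur bonds change together or one after the other? C6-S7 is half changed at 49% of the stretch of the path in which the bonds change, and C3-S7 is half changed at 58% of that stretch. The blind forecast that C6-S7 would change before C3-S7 along the path has the numbers leaning its way: they put C6-S7 ahead, though not by enough on every measure for a firm call.

Next, move on toward the product end of the path and look at the same two bonds once more. At 98% of the stretch of the path in which the bonds change the electronic energy at B3LYP-D3(BJ)/def2-SVP in the gas phase is 3.8 kcal/mol above the minimum at the reactant end of the path, with C3-S7 at 2.87 Å (bond order 0.06), C6-S7 at 2.89 Å (0.04). As for the profile as a whole, the blind forecast that the path would run in one stage holds: the path runs in one stage.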